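Look at the ring with me before you think about any energy. The starting molecule is `N[C:5]1=[C:9](N)[CH2:3][NH:7][NH:4]1`, a ring of five atoms as drawn. C5 and C9 share a double bond, and each of them carries an amino group. C9 is joined to the methylene carbon C3, C3 to N7, N7 to N4, and N4 leads back to C5. Both ring nitrogens bear a hydrogen.

What has to happen for the ring to fall into two fragments? Read the products: `[H]/[N:4]=[NH+:7]/[CH2-:3]` and `N[C-:9]=[C:5]=[NH2+]`. C3-C9 breaks and N4-C5 breaks. One fragment keeps the chain C3, N7, N4, drawn with a negative formal charge on C3 and a positive one on N7. The other fragment keeps C5 and C9 with both amino nitrogens, drawn with a negative formal charge on C9 and a positive one on the nitrogen attached to C5. At the saddle point the reacting atoms form a ring of five atoms.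

Now you need a convention for the energies. Here it is: energies are given in electronic energy at B3LYP-D3(BJ)/def2-SVP in the gas phase, unless something else is named, and a barrier is counted from the minimum at the reactant end of the path. The saddle point and the minima on both sides were optimised at B3LYP-D3(BJ)/def2-SVP, and every other level is a single point on those geometries.

How high is the barrier for this cleavage, and what does each of the other levels give for it? Across the four levels, the barrier in electronic energy above the minimum at the reactant end of the path in the gas phase, always with the saddle point and the minima on both sides as optimised at B3LYP-D3(BJ)/def2-SVP, comes to 75.6 kcal/mol at B3LYP-D3(BJ)/def2-SVP, 75.4 kcal/mol at B3LYP/def2-SVP, 80.7 kcal/mol at M06-2X/def2-TZVP and 83.5 kcal/mol at ωB97M-V/def2-TZVP.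

And the reaction energy? For the geometry's own level the calculation finds a 55.8 kcal/mol reaction energy in electronic energy between the minima at the two ends of the path at B3LYP-D3(BJ)/def2-SVP in the gas phase. With the dispersion term left out you get a 53.9 kcal/mol reaction energy in electronic energy between the minima at the two ends of the path at B3LYP/def2-SVP//B3LYP-D3(BJ)/def2-SVP in the gas phase. Next in line stands a 58.4 kcal/mol reaction energy in electronic energy between the minima at the two ends of the path at M06-2X/def2-TZVP//B3LYP-D3(BJ)/def2-SVP in the gas phase. The fourth entry is a 62.6 kcal/mol reaction energy in electronic energy between the minima at the two ends of the path at ωB97M-V/def2-TZVP//B3LYP-D3(BJ)/def2-SVP in the gas phase.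

Now set each barrier against the one at the geometry's own level. What does the dispersion term do? Here, at B3LYP-D3(BJ)/def2-SVP, in electronic energy, the D3(BJ) dispersion term moves the barrier, counted from the minimum at the reactant end of the path, by 0.2 kcal/mol, which counts as about the same. What about the next level in the row? You find that in electronic energy in the gas phase, the change from B3LYP-D3(BJ)/def2-SVP to M06-2X/def2-TZVP//B3LYP-D3(BJ)/def2-SVP raises the barrier, counted from the minimum at the reactant end of the path, by 5.1 kcal/mol. And for the remaining one, in electronic energy in the gas phase, the change from B3LYP-D3(BJ)/def2-SVP to ωB97M-V/def2-TZVP//B3LYP-D3(BJ)/def2-SVP raises the barrier, counted from the minimum at the reactant end of the path, by 7.9 kcal/mol.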